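Reading `C[C:8](=[CH2:5])[C:9](C)=[CH2:4].c1coc([C:1](c2ccco2)=[S:6])c1>>C[C:8]1=[C:9](C)[CH2:4][S:6][C:1](c2ccco2)(c2ccco2)[CH2:5]1` for the bonds to be made and broken gives two new bonds, C5-C1 and C4-S6, and no atom pair that is bonded on the left stands unbonded on the right. As drawn, from left to right, this step is a hetero-Diels-Alder reaction of a diene with a thiocarbonyl compound. The diene is `[CH2:5]=[C:8](C)[C:9](=[CH2:4])C`, a four-carbon chain C5, C8, C9, C4 with the double bonds C5-C8 and C9-C4 joined through the single bond C8-C9. C5 and C4 are the methylene ends, each with two hydrogens, and each of the inner carbons C8 and C9 bears a methyl group. The thiocarbonyl compound is `[S:6]=[C:1](c1ccco1)c1ccco1`: C1 is double-bonded to S6 and carries two furan rings, each attached through the ring carbon next to the ring oxygen. S6 bears nothing beyond C1, and C1 has no hydrogen. C5-C8 drops to a single bond, C9-C4 drops to a single bond, C1-S6 drops to a single bond, and C8-C9 rises to a double bond. The product `C[C:9]1=[C:8](C)[CH2:5][C:1](c2ccco2)(c2ccco2)[S:6][CH2:4]1` has a new six-membered ring of five carbons and one sulfur, in which C1 now bears both furan rings, S6 and C5, S6 links C1 to C4, and the one ring double bond is C8-C9 with its two methyl groups. Counted from the separated molecules: electronic energies, gas phase, geometries from B3LYP-D3(BJ)/def2-SVP throughout. At B3LYP-D3(BJ)/def2-SVP this step's barrier is 6.4 kcal/mol, at ωB97M-V/def2-TZVP 12.1 kcal/mol: a move by +5.7 kcal/mol. The median move among 148 steps of its class computed alike is +6.1 kcal/mol; eight of ten of those steps lie between +3.9 kcal/mol and +7.2 kcal/mol: this step lies inside that span. The ωB97M-V/def2-TZVP barrier of a next step computed alike is estimated from its B3LYP-D3(BJ)/def2-SVP barrier by adding the class's median, and 2.2 kcal/mol is the allowance: in eight of ten cases or more a counted step stayed within the allowance. This step's own barriers, 6.4 kcal/mol at B3LYP-D3(BJ)/def2-SVP and 12.1 kcal/mol at ωB97M-V/def2-TZVP, differ by 5.7 kcal/mol; the class's median added gives a sum of 12.5 kcal/mol, 0.4 kcal/mol away: within the allowance. This step belongs to the 148 steps counted.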